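The forecaster could see the structures and the bonds that change; every number of the calculation stayed hidden from it. The reaction as drawn is `FC(F)(F)c1cccc([N:9]=[N+:8]=[N-:5])c1.[CH2:3]=[CH2:1]>>FC(F)(F)c1cccc([N:9]2[N:8]=[N:5][CH2:1][CH2:3]2)c1`. As drawn, from left to right, this step is a 1,3-dipolar cycloaddition of an azide to an alkene. Partner A is `[N-:5]=[N+:8]=[N:9]c1cccc(C(F)(F)F)c1`, which bears N5, N8 and N9, and partner B is `[CH2:3]=[CH2:1]`, which bears C1 and C3. In partner A the chain of three nitrogens runs from N9, which carries the aryl ring, through N8 to the terminal N5. The ring bears a trifluoromethyl group meta to N9, and that group takes no part in the bond changes as drawn. Each carbon of partner B bears two hydrogens, and only their labels set C1 and C3 apart. Two bonds form, N9-C3 and N5-C1, so a ring of five atoms closes: N9 is joined to C3, C3 to C1, C1 to N5, N5 to N8, and N8 back to N9. N9-N8 and C3-C1 each drop to a single bond.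

The forecaster reasoned that neither frontier orbital pairing should be especially favourable with an unpolarised alkene. It reasoned that partner A would be a poor dipole in both directions. The forecaster judged that this poor match would fix the height of the barrier. The forecaster reasoned that the trifluoromethyl group should lower the orbital energies of partner A somewhat. It thought that this effect would pull bonding at N5 forward only a little. The forecaster argued, mistakenly, that conjugation with the aryl ring should make N9 the less nucleophilic end, whereas in an azide the substituted nitrogen is the more nucleophilic one. It expected N5-C1 to be the shorter forming bond at the transition state, with the difference visible but not extreme. The forecaster concluded that the transition state should be central on the reaction coordinate, given two unactivated partners.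

The calculation locates a saddle point with a single imaginary frequency of 364i cm-1 between the separated partners and the product. The path has a single stage. The height of that saddle point is the next question. Unless something else is named, barriers are counted from the separated molecules and given in enthalpy, in the gas phase, at ωB97M-V/def2-TZVP//B3LYP-D3(BJ)/def2-SVP. One set of structures, the saddle point and the minima on both sides as optimised at B3LYP-D3(BJ)/def2-SVP, gives a barrier in enthalpy above the separated molecules in the gas phase of 13.5 kcal/mol at B3LYP-D3(BJ)/def2-SVP, 11.6 kcal/mol at B3LYP-D3(BJ)/6-31G(d), 18.8 kcal/mol at M06-2X/6-311+G(d,p), 17.6 kcal/mol at ωB97X-D/def2-SVP and 19.7 kcal/mol at ωB97M-V/def2-TZVP. The blind forecast of 19.0 kcal/mol for the barrier in enthalpy above the separated molecules at ωB97M-V/def2-TZVP//B3LYP-D3(BJ)/def2-SVP in the gas phase came out 0.7 kcal/mol too low, which counts as a hit. Across the whole step, the energy balance is a reaction energy that comes to -28.6 kcal/mol between the separate, relaxed molecules of the two sides, in enthalpy at ωB97M-V/def2-TZVP//B3LYP-D3(BJ)/def2-SVP in the gas phase.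

Geometry comes next, beginning with the bond to the substituted nitrogen. The optimised saddle point has N9-C3 measuring 2.17 Å at the transition state. The forecast of 2.30 Å for N9-C3 came out 0.13 Å too long, which counts as a hit. At the terminal nitrogen, the structure has N5-C1 measuring 2.12 Å. The forecast of 2.15 Å for N5-C1 came out 0.03 Å too long, which counts as a hit. For scale, the path ends with N9-C3 measuring 1.46 Å at the product end of the path and N5-C1 measuring 1.48 Å.

What remains is the electronic picture of the saddle point. Charges are IAO charges and bond orders are Wiberg bond orders in the IAO basis, at B3LYP-D3(BJ)/def2-SVP. The new contacts show a bond order of 0.32 for N9-C3 at the transition state and a bond order of 0.38 for N5-C1. Inside the partners, the values are a bond order of 1.39 for N9-N8, a bond order of 1.58 for C3-C1 and a bond order of 2.09 for N5-N8. Between the two molecules, partner A has taken up 0.08 e of charge at the transition state, and partner B has given up 0.08 e of charge at the transition state. How much of the bonding change has taken place at this point? N9-C3 has covered 33% of the way to its product bond order at the transition state, and N5-C1 has covered 38% of the way to its product bond order. The two forming bonds have made 35% of their change in bond order on average, and the computed structure has a synchronicity of 0.93 at the transition state. The blind forecast that the transition state would be central does not hold: this is an early transition state.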